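What happens when these two small molecules meet, and how high is the barrier?

Start with the drawing: `[CH:9]#[N+:3][O-:1].COC(=O)[C:8](SC)=[CH2:6]>>COC(=O)[C@@:8]1(SC)[CH:9]=[N:3][O:1][CH2:6]1`

Take the groups on each side in turn. The left-hand molecule is a short chain of three heavy atoms. C9 carries one hydrogen and is joined by a triple bond to N3, which bears a formal positive charge, and N3 is joined to O1, which bears a formal negative charge. The chain has no other substituent.

The right-hand molecule is an alkene with two quite different ends. C6 is a bare methylene end with two hydrogens on it. C8 holds no hydrogen and carries two groups instead: a methyl ester, attached through its carbonyl carbon, and a methylthio group, attached through sulfur.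

Now read the product. C9 is bonded to C8, and O1 is bonded to C6. The chain and the two alkene carbons have closed into a ring of five atoms, which runs C8, C9, N3, O1, C6 and back to C8. So the oxygen end of the chain has met the methylene end of the alkene, and the carbon end of the chain has met the carbon with the two groups. C9 still has its hydrogen and C6 still has its two, so no bond to hydrogen is made or lost. The drawing shows no leaving group, and every atom of both molecules ends up in the product. The formal charges on N3 and O1 are gone as drawn. C8 now has four different neighbours: C9, C6, the ester carbon and sulfur. The ester and the methylthio group stay on C8 unchanged.

In the calculation the ester carbonyl group is s-cis to the reacting C8-C6 double bond at the saddle point, and there the reacting atoms form a ring of five atoms.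

Energies are electronic, at B3LYP-D3(BJ)/def2-SVP; the barrier is counted from the complex of the two partners; each number in a solvent rests on single points at the gas-phase geometries and is set against the gas phase; 0.5 kcal/mol or less counts as about the same. The calculation finds a barrier of 18.6 kcal/mol in the gas phase for this ring closure. In the conductor-like model acetonitrile raises the barrier by 0.1 kcal/mol and toluene raises it by 0.1 kcal/mol: both count as about the same as in the gas phase. In SMD acetonitrile lowers the barrier by 0.6 kcal/mol and toluene lowers it by 0.3 kcal/mol: the second counts as about the same as in the gas phase. The two continuum models part most for acetonitrile: SMD gives a barrier 0.7 kcal/mol lower than the conductor-like model. The charges are IAO charges. The labelled atoms are C9, N3 and O1 of the chain and C8 and C6 of the alkene: C9-C8 and O1-C6 form, C9-N3 drops to a double bond, and C8-C6 drops to a single bond. At the transition state the labelled atoms bear 0.30 e less charge, signs aside, than at the reactant end of the path. Take 100 steps computed alike whose labelled atoms bear over 0.10 e less charge, signs aside, at the transition state: acetonitrile in the conductor-like model lowers the barrier in 31 of them, leaves it about the same in 36 and raises it in 33; this step is among the 36 with about the same barrier; in SMD acetonitrile lowers this step's barrier.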